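Look at the board with me and keep your calculators in your bags: `CCC[B:1](CCC)[CH2:5][C:4](C)=[O:2]>>CCC[B:1](CCC)[O:2][C:4](C)=[CH2:5]`. The forecaster thought at once of the empty orbital on boron. The step drawn here, read from left to right, is a 1,3-shift of boron from carbon to oxygen in an alpha-boryl ketone.

Read the left side slowly. B1 carries two propyl groups and is bonded to C5, a methylene carbon. C5 is bonded to C4, and C4 carries a methyl group and a double bond to the carbonyl oxygen O2. Now read the right side. B1 still carries both propyl groups, but it is bonded to O2, and C4 now shares a double bond with C5. So what has to change? B1-O2 forms and B1-C5 breaks. In the drawing, C4-O2 drops to a single bond and C5-C4 rises to a double bond.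

What could you say from those drawings alone? The forecaster reasoned that a lone pair on the carbonyl oxygen could begin to coordinate to boron before B1-C5 was seriously weakened. The forecaster reasoned that the short chain would keep the oxygen close to boron. The forecaster argued that a boron-oxygen bond would be far stronger than a boron-carbon bond. It concluded that the driving force should be large. The forecaster judged the step to be an easy one. It concluded that the transition state would be early. What would the two key bonds look like at that point? B1-C5 should be only moderately stretched, and B1-O2 should still be clearly longer than in the product.

Now you leave the drawings and turn to the calculation. You need its ground rules before any energy: barriers are counted from the minimum at the reactant end of the path; unless something else is named they are given in electronic energy, in the gas phase, at ωB97M-V/def2-TZVP//B3LYP-D3(BJ)/def2-SVP. How high is the climb, then, and how much does it depend on the method? Keeping the structures of the saddle point and of the minima on both sides as B3LYP-D3(BJ)/def2-SVP gave them, the barrier in electronic energy above the minimum at the reactant end of the path in the gas phase is 8.5 kcal/mol at B3LYP-D3(BJ)/def2-SVP, 9.0 kcal/mol at B3LYP-D3(BJ)/6-31G(d), 7.0 kcal/mol at M06-2X/def2-TZVP, 11.0 kcal/mol at ωB97X-D/6-311+G(d,p) and 7.1 kcal/mol at ωB97M-V/def2-TZVP. The blind forecast of 13.0 kcal/mol for the barrier in electronic energy above the minimum at the reactant end of the path at ωB97M-V/def2-TZVP//B3LYP-D3(BJ)/def2-SVP in the gas phase came out 5.9 kcal/mol too high.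

What about the step as a whole? Between its two ends the calculation has a reaction energy of -17.6 kcal/mol in electronic energy between the minima at the two ends of the path at ωB97M-V/def2-TZVP//B3LYP-D3(BJ)/def2-SVP in the gas phase.

And if you surround the molecule with a continuum? Going from the gas phase to a conductor-like polarizable continuum model of acetonitrile at B3LYP-D3(BJ)/def2-SVP, in electronic energy, raises the barrier, counted from the reactant at its lowest located minimum, by 1.1 kcal/mol. Going from the gas phase to the SMD (solvation model based on density) continuum model of toluene at B3LYP-D3(BJ)/def2-SVP, in electronic energy, moves the barrier, counted from the reactant at its lowest located minimum, by 0.4 kcal/mol, which counts as about the same.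

Now go to the structures along the path, and take one more convention with you: by bond order is meant the Wiberg bond order in the IAO basis, by charge the IAO charge, at B3LYP-D3(BJ)/def2-SVP. Begin with the bond that boron gives up. The path opens with B1-C5 at 1.59 Å at the reactant end of the path, and the saddle point has B1-C5 at 1.88 Å at the transition state. The forecast of 1.95 Å for B1-C5 came out 0.07 Å too long, which counts as a hit.

What about the bond to oxygen? The optimised structures have B1-O2 at 1.37 Å at the product end of the path, while the saddle point has B1-O2 at 1.57 Å at the transition state. The forecast of 2.00 Å for B1-O2 came out 0.43 Å too long.

Lengths are one measure, and bond orders give you another. At the saddle point you find a B1-O2 bond order of 0.72 and a B1-C5 bond order of 0.56. The other two bonds of the reacting atoms stand at a C5-C4 bond order of 1.32 and a C4-O2 bond order of 1.34.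

Where does the charge sit? On boron the calculation has a charge of 0.37 e on B1 at the reactant end of the path and a charge of 0.31 e on B1 at the transition state. On the oxygen it has a charge of -0.41 e on O2 at the reactant end of the path and a charge of -0.36 e on O2 at the transition state.

What is the shape of the route? The path runs in one stage. And how far have the bonds come at its crest? B1-O2 has made 58% of its change in bond order at the transition state, and B1-C5 has made 42% of its change in bond order. The two forming and breaking bonds have made 50% of their change in bond order on average. The blind forecast that the transition state would be early does not hold: the saddle point is central.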